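Let us draw the step on the board and read the bonds off it: `CC(C)O[C@@H:4]1[CH2:3][CH:2]=[N:1]1>>CC(C)O/[CH:4]=[N:1]/[CH:2]=[CH2:3]`. C3-C4 breaks. C3-C2 rises to a double bond, N1-C4 rises to a double bond, and C2-N1 drops to a single bond. The step drawn here, read from left to right, is a four-electron ring opening of a 1-azetine. The drawn ring has four atoms, one of them nitrogen. C4 carries one hydrogen and the isopropoxy group, joined through its oxygen. C3 is a methylene, and C2 holds one hydrogen. We note that the oxygen stands on C4, one end of the bond that has to open, and that the methylene is the other end.

So we have several things to ask. How long is C3-C4 at the saddle point? How do the other three bonds stand there? Where between the azetine and the open chain does that structure lie? Does charge gather on either end of the opening bond? How high is the climb, and where does the step finish?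

We take the breaking bond. The path starts from a C3-C4 distance of 1.57 Å at the reactant end of the path and reaches a C3-C4 distance of 2.04 Å at the transition state.

Now we look at the bonds themselves. The bond orders are of Wiberg's kind, in the IAO basis and the charges are IAO charges, at B3LYP-D3(BJ)/def2-SVP. In the calculation the saddle point has C3-C4 with a bond order of 0.54 at the transition state, and C3-C4 stands at 45% of its change in bond order. Around it we find C3-C2 with a bond order of 1.32, N1-C4 with a bond order of 1.22 and C2-N1 with a bond order of 1.60. This is a central transition state. The path has a single stage.

What about charge on the two ends? At the methylene end we read -0.32 e on C3 at the reactant end of the path and then -0.40 e on C3 at the transition state. On the carbon bearing the oxygen we read 0.20 e on C4 at the reactant end of the path and then 0.22 e on C4 at the transition state.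

That leaves the energies. Unless something else is named, an energy here is an electronic energy at ωB97M-V/def2-TZVP on geometries from B3LYP-D3(BJ)/def2-SVP in the gas phase, and a barrier is counted from the minimum at the reactant end of the path. The climb to the saddle point comes out as a 22.1 kcal/mol barrier in electronic energy above the minimum at the reactant end of the path at ωB97M-V/def2-TZVP//B3LYP-D3(BJ)/def2-SVP in the gas phase. For the open chain at the end of the path, the calculation finds a reaction energy of -15.8 kcal/mol in electronic energy between the minima at the two ends of the path at ωB97M-V/def2-TZVP//B3LYP-D3(BJ)/def2-SVP in the gas phase.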